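`FC(F)(F)[C:3]([CH:9]=[CH2:2])=[CH2:6].N#C[C:7]#[C:1]C#N`

The ring of six reacting atoms at the saddle point of this step runs through C2, C9, C3, C6, C1 and C7, in the reaction `FC(F)(F)[C:3]([CH:9]=[CH2:2])=[CH2:6].N#C[C:7]#[C:1]C#N>>N#C[C:7]1=[C:1](C#N)[CH2:6][C:3](C(F)(F)F)=[CH:9][CH2:2]1`. As drawn, from left to right, this step is a Diels-Alder reaction with an alkyne as the dienophile. The diene `[CH2:2]=[CH:9][C:3](=[CH2:6])C(F)(F)F` is a chain of four carbons, C2, C9, C3 and C6, with the double bonds C2-C9 and C3-C6 joined by the single bond C9-C3. Its two ends, C2 and C6, are methylene ends. C9 carries one hydrogen, and C3 carries the trifluoromethyl group, which places the substituent on an inner carbon of the diene, bonded to the end C6. The alkyne `N#C[C:7]#[C:1]C#N` has the triple bond C7-C1, and each of these two carbons carries a cyano group. Two bonds form: C2-C7 joins one diene end to one alkyne carbon, and C6-C1 joins the other diene end to the other alkyne carbon. The two alkyne carbons bear the same group, so the pairing of C2 with C1 and C6 with C7 draws the same product. Within the diene, C9-C3 rises to a double bond, C2-C9 drops to a single bond, and C3-C6 drops to a single bond. C7-C1, triple in the alkyne, drops to a double bond. The product `N#C[C:7]1=[C:1](C#N)[CH2:6][C:3](C(F)(F)F)=[CH:9][CH2:2]1` holds a new ring of six carbons with two ring double bonds. In it, C7 and C1 each bear a cyano group, C3 bears the trifluoromethyl group, C9 bears one hydrogen, and C2 and C6 are ring methylene carbons.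
Both barriers count from the separated molecules, at B3LYP-D3(BJ)/def2-SVP in the gas phase, with geometries and harmonic frequencies of that level; in this class two molecules meet at the saddle point. Added here is the change in zero-point energy, the energy that a molecule's vibrations keep even at absolute zero. 12.1 kcal/mol in electronic energy, 12.8 kcal/mol with zero-point energy: a correction of +0.7 kcal/mol. Over 78 counted reactions of the class: a median of +1.0 kcal/mol, +0.6 kcal/mol to +1.2 kcal/mol for four in five. A margin of 0.4 kcal/mol around the electronic barrier plus 1.0 kcal/mol took in at least four in five of these reactions: keep it for a further reaction. Here: 12.1 kcal/mol plus 1.0 kcal/mol makes 13.1 kcal/mol, against 12.8 kcal/mol computed: 0.3 kcal/mol apart, inside the margin.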